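Start with what you can read off the drawing. The molecule `CC(=O)N(C)[C:3]1=[C:7](C(F)(F)F)[O:4][C:6](=[O:5])[C:2]1=[O:10]` has a five-membered ring. Inside that ring, C6 carries the carbonyl oxygen O5 and stands between the ring oxygen O4 and C2. C2 carries a carbonyl oxygen of its own, O10. Now look one atom further out on each side. Beside C2 stands C3, which bears the amide nitrogen with its methyl and acetyl groups. Beside O4 stands C7, which bears the trifluoromethyl group, and C3 and C7 are joined by the ring's double bond.

Here is the step as drawn: `CC(=O)N(C)[C:3]1=[C:7](C(F)(F)F)[O:4][C:6](=[O:5])[C:2]1=[O:10]>>CC(=O)N(C)[C:3]([C:7](C(F)(F)F)=[O:4])=[C:2]=[O:10].[C-:6]#[O+:5]`.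

As drawn, from left to right, this step is a loss of carbon monoxide from a furan-2,3-dione to an alpha-oxoketene.

Which bonds have to change? Two bonds break, O4-C6 and C6-C2, and C6 leaves with O5 as carbon monoxide. In the remaining chain, O4-C7 rises to a double bond, C2-C3 rises to a double bond, and C3-C7 drops to a single bond, while in the carbon monoxide C6-O5 rises to a triple bond.

What would you expect from these structures alone? The forecaster expected the trifluoromethyl group to lower the barrier somewhat. The forecaster reasoned that the amide nitrogen on C3 should stabilize the ketene carbon C2. It expected the two adjacent carbonyls to favour fragmentation. The forecaster reasoned that trading two ring bonds for a ketene plus carbon monoxide would leave the reaction uphill in electronic energy. It also guessed a height for the barrier.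

Fix your convention now: unless something else is named, an energy here is an electronic energy at ωB97M-V/def2-TZVP on geometries from B3LYP-D3(BJ)/def2-SVP in the gas phase, and a barrier is counted from the reactant at its lowest located minimum. The calculation gives a barrier of 26.4 kcal/mol in electronic energy above the reactant at its lowest located minimum at ωB97M-V/def2-TZVP//B3LYP-D3(BJ)/def2-SVP in the gas phase. The blind forecast of 32.0 kcal/mol for the barrier in electronic energy above the reactant at its lowest located minimum at ωB97M-V/def2-TZVP//B3LYP-D3(BJ)/def2-SVP in the gas phase lies 5.6 kcal/mol over the calculated value.

Is that the only number you could call the barrier? Go through the kinds of energy one at a time. Zero-point energy comes first, with a barrier of 23.6 kcal/mol in electronic energy with zero-point energy above the reactant at its lowest located minimum at ωB97M-V/def2-TZVP//B3LYP-D3(BJ)/def2-SVP in the gas phase.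

What is the enthalpy of activation? It is the heat taken up at constant pressure in going from the reactant to the saddle point. This climb comes out as a barrier of 24.3 kcal/mol in enthalpy above the reactant at its lowest located minimum at ωB97M-V/def2-TZVP//B3LYP-D3(BJ)/def2-SVP in the gas phase.

Free energy brings a barrier of 22.2 kcal/mol in free energy (harmonic, 1 atm) above the reactant at its lowest located minimum at ωB97M-V/def2-TZVP//B3LYP-D3(BJ)/def2-SVP in the gas phase. Treat the low modes after Grimme and you have a barrier of 22.7 kcal/mol in free energy (low modes after Grimme, 1 atm) above the reactant at its lowest located minimum at ωB97M-V/def2-TZVP//B3LYP-D3(BJ)/def2-SVP in the gas phase. A different standard state gives a barrier of 22.2 kcal/mol in free energy (harmonic, 1 M) above the reactant at its lowest located minimum at ωB97M-V/def2-TZVP//B3LYP-D3(BJ)/def2-SVP in the gas phase and a barrier of 22.7 kcal/mol in free energy (low modes after Grimme, 1 M) above the reactant at its lowest located minimum at ωB97M-V/def2-TZVP//B3LYP-D3(BJ)/def2-SVP in the gas phase.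

From where do you count? The path offers a second zero, with a barrier of 25.0 kcal/mol in electronic energy above the minimum at the reactant end of the path at ωB97M-V/def2-TZVP//B3LYP-D3(BJ)/def2-SVP in the gas phase.

Where does the step lead? The calculation reports a reaction energy of 10.2 kcal/mol in electronic energy between the minima at the two ends of the path at ωB97M-V/def2-TZVP//B3LYP-D3(BJ)/def2-SVP in the gas phase. It also returns a reaction energy of 15.9 kcal/mol in electronic energy between the minima at the two ends of the path at B3LYP-D3(BJ)/def2-SVP in the gas phase. The last figure is a reaction energy of 13.7 kcal/mol in electronic energy between the separate, relaxed molecules of the two sides at ωB97M-V/def2-TZVP//B3LYP-D3(BJ)/def2-SVP in the gas phase. The blind forecast of 8.0 kcal/mol for the reaction energy in electronic energy between the separate, relaxed molecules of the two sides at ωB97M-V/def2-TZVP//B3LYP-D3(BJ)/def2-SVP in the gas phase lies 5.7 kcal/mol under the calculated value.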